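I start with what sits on the reacting atoms. In `C[C@@H:7](C(N)=O)/[CH:3]=[CH:6]\[CH:5]=[CH2:9]` C7 carries a methyl group, a carboxamide group, the chain carbon C3 and the hydrogen H7. C9 is the terminal methylene end of the chain that runs through C3, C6 and C5. The product is `C/[C:7](C(N)=O)=[CH:3]/[CH:6]=[CH:5]\[CH3:9]`. I read off the changes. H7-C7 breaks. H7-C9 forms. C7-C3 rises to a double bond, and C6-C5 rises to a double bond. C3-C6 drops to a single bond, and C5-C9 drops to a single bond. A hydrogen goes from one end of a five-carbon chain to the other end, and the double bonds slide toward C7.

Now the height of the climb. The forecaster reasoned that the chain should curl up to bring its two ends within reach of one bridging hydrogen. It thought that an s-trans shape would leave the ends pointing apart, mistakenly applying to the chain a term that here describes how the amide carbonyl is turned. The forecaster argued that the hydrogen would then have to pass from one side of the chain to the other, and that this would spoil the orbital overlap. It expected the methyl and carboxamide groups to help the transition state somewhat, but it thought that they could not make up for the poor overlap. A very costly step was expected.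

Next the energy of reaction. The forecaster reasoned that the product would profit from a diene conjugated with the amide carbonyl and from better substituted double bonds. It expected a release of energy.

I need a convention before any energy: what follows is electronic energy at ωB97M-V/def2-TZVP on geometries from B3LYP-D3(BJ)/def2-SVP in the gas phase wherever nothing else is named, with each barrier counted from the reactant at its lowest located minimum. The saddle point, with the amide carbonyl s-trans to the forming C7-C3 double bond, stands at a 37.4 kcal/mol barrier in electronic energy above the reactant at its lowest located minimum at ωB97M-V/def2-TZVP//B3LYP-D3(BJ)/def2-SVP in the gas phase. On that height, the blind forecast of 60.0 kcal/mol for the barrier in electronic energy above the reactant at its lowest located minimum at ωB97M-V/def2-TZVP//B3LYP-D3(BJ)/def2-SVP in the gas phase came out 22.6 kcal/mol too high. For the two sides I get a reaction energy in electronic energy between the separate, relaxed molecules of the two sides at ωB97M-V/def2-TZVP//B3LYP-D3(BJ)/def2-SVP in the gas phase that comes to -1.8 kcal/mol. The blind forecast of -6.0 kcal/mol for the reaction energy in electronic energy between the separate, relaxed molecules of the two sides at ωB97M-V/def2-TZVP//B3LYP-D3(BJ)/def2-SVP in the gas phase came out 4.2 kcal/mol too low.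

I move on to the starting point of the count. The path itself ends at a minimum of its own, and from there I find a 35.4 kcal/mol barrier in electronic energy above the minimum at the reactant end of the path at ωB97M-V/def2-TZVP//B3LYP-D3(BJ)/def2-SVP in the gas phase.

Then the level. Same geometries, other methods: with the saddle point and the minima on both sides kept as optimised at B3LYP-D3(BJ)/def2-SVP, the barrier in electronic energy above the reactant at its lowest located minimum in the gas phase comes to 32.8 kcal/mol at B3LYP-D3(BJ)/def2-SVP, 36.3 kcal/mol at B3LYP/6-31G(d), 37.0 kcal/mol at M06-2X/def2-TZVP, 30.8 kcal/mol at PBE0-D3(BJ)/def2-SVP and 37.4 kcal/mol at ωB97M-V/def2-TZVP. I take the shifts one by one. To begin, going from B3LYP-D3(BJ)/def2-SVP to B3LYP/6-31G(d)//B3LYP-D3(BJ)/def2-SVP, in electronic energy in the gas phase, raises the barrier, counted from the reactant at its lowest located minimum, by 3.5 kcal/mol. Then going from B3LYP-D3(BJ)/def2-SVP to M06-2X/def2-TZVP//B3LYP-D3(BJ)/def2-SVP, in electronic energy in the gas phase, raises the barrier, counted from the reactant at its lowest located minimum, by 4.2 kcal/mol. Finally, going from B3LYP-D3(BJ)/def2-SVP to PBE0-D3(BJ)/def2-SVP//B3LYP-D3(BJ)/def2-SVP, in electronic energy in the gas phase, lowers the barrier, counted from the reactant at its lowest located minimum, by 2.0 kcal/mol.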